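`C1CC([CH2:4]/[CH:2]=[CH:3]\[CH:6]=[CH:8]/[CH:10]=[CH2:7])C1>>C1CC(/[CH:4]=[CH:2]/[CH:3]=[CH:6]\[CH:8]=[CH:10]/[CH3:7])C1`

`O=[N+]([O-])c1cccc([CH2:4]/[CH:2]=[CH:3]\[CH:6]=[CH:8]/[CH:10]=[CH2:7])c1>>O=[N+]([O-])c1cccc(/[CH:4]=[CH:2]/[CH:3]=[CH:6]\[CH:8]=[CH:10]/[CH3:7])c1`

Taken from left to right as drawn, the one reaction is a [1,7]-sigmatropic hydrogen shift and so is the other.

One thing separates the two reactions: the group on C4, a cyclobutyl group in the cyclobutyl member and a 3-nitrophenyl group in the 3-nitrophenyl member. On the left-hand side of each reaction stands an open chain of seven carbons, running C4, C2, C3, C6, C8, C10, C7. C4 is a saturated carbon that carries the group and H4, and C7 is a methylene end. The chain has three double bonds, C2-C3, C6-C8 and C10-C7. On the right-hand side of each reaction, C7 is a methyl end holding the former H4, and C4 is a carbon of a double bond. The H4-C7 bond forms and the H4-C4 bond breaks. C4-C2, C3-C6 and C8-C10 each rise to a double bond, while C2-C3, C6-C8 and C10-C7 each drop to a single bond. On both sides of both reactions, the group is attached directly to C4, an atom whose bonds change. In the cyclobutyl member, the attachment point is a ring carbon of the cyclobutyl group. In the 3-nitrophenyl member, it is a carbon of the benzene ring. The nitro group stands further off, meta to that ring carbon.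

The four reaction energies are electronic energies, computed for the gas phase; lower means more negative or less positive, and a lower member is named only where the two differ by more than 1.0 kcal/mol; the structures of reactants and products were optimised once, at B3LYP-D3(BJ)/def2-SVP, and both levels use them; one definition serves both members: right-hand side less left-hand side, taken between the reactant and the product, each at its lowest located minimum.

The cyclobutyl member has a reaction energy of -3.4 kcal/mol at B3LYP-D3(BJ)/def2-SVP, the 3-nitrophenyl member one of -7.8 kcal/mol: a difference of 4.4 kcal/mol, and the 3-nitrophenyl member lies lower.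

The cyclobutyl member's reaction energy at ωB97M-V/def2-TZVP amounts to -2.7 kcal/mol, the 3-nitrophenyl member's to -4.6 kcal/mol: the 3-nitrophenyl member is lower in reaction energy by 1.9 kcal/mol.

The 3-nitrophenyl member's reaction energy less the cyclobutyl member's equals the energy of an exchange on paper, in which the 3-nitrophenyl member's reaction runs forwards and the cyclobutyl member's backwards.

From B3LYP-D3(BJ)/def2-SVP to ωB97M-V/def2-TZVP, +0.7 kcal/mol is the shift of the cyclobutyl member's reaction energy and +3.2 kcal/mol that of the 3-nitrophenyl member's; with its sign, the difference is -4.4 kcal/mol before and -1.9 kcal/mol after the change, 2.5 kcal/mol apart.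

For this class the count runs over 164 pairs, which draw on 66 reactions: by size, reaction energies shift by 0.7 kcal/mol in the median and differences change by 1.2 kcal/mol; eight in ten differences change by no more than 2.3 kcal/mol; ranking is possible at B3LYP-D3(BJ)/def2-SVP for 96 pairs: at ωB97M-V/def2-TZVP the ranking comes out the same in 80, opposite in none, too close to call in 16; that count includes this pair.

For a pair of the class that was not counted, the difference at B3LYP-D3(BJ)/def2-SVP is kept as the estimate at ωB97M-V/def2-TZVP, with 2.3 kcal/mol either way covering eight cases out of ten; the ranking is kept in 80 of 96 ranked pairs; single reaction energies are shifted no more than differences in this class: 0.7 kcal/mol against 1.2 kcal/mol in the median; whether either level is right in itself, these counts do not say.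

This pair's own difference changes by 2.5 kcal/mol between the two settings, outside the rule's 2.3 kcal/mol; at B3LYP-D3(BJ)/def2-SVP as at ωB97M-V/def2-TZVP, the lower reaction energy belongs to the 3-nitrophenyl member.

How often such an estimate holds was counted on some computed cases of the class; for further cases it may hold less often.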